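The cyanomethyl member is drawn as `N#CC[C@@H:1]1[CH:2]=[CH:9][CH2:3][N:5]=[N:4]1>>N#CC/[CH:1]=[CH:2]\[CH:9]=[CH2:3].[N:5]#[N:4]`, the methyl member as `C[C@H:1]1[CH:2]=[CH:9][CH2:3][N:5]=[N:4]1>>C/[CH:1]=[CH:2]\[CH:9]=[CH2:3].[N:5]#[N:4]`. One class holds both reactions shown: taken from left to right as drawn, either one is a retro-Diels-Alder loss of dinitrogen from a 3,6-dihydropyridazine to a diene.

Both members have the same frame on the left-hand side: one molecule, a six-membered ring with two adjacent nitrogen atoms. The right-hand side of each holds two molecules, an open-chain diene and dinitrogen. The ring runs through C1, C2, C9, C3, N5 and N4. In both members, C1-N4 and C3-N5 are gone on the right-hand side. N5-N4 rises to a triple bond, C1-C2 and C9-C3 each rise to a double bond, and C2-C9 drops to a single bond. The one group changed is the substituent on C1: cyanomethyl in the cyanomethyl member, methyl in the methyl member. On the left-hand side this group sits on an atom whose bonds change, C1, bonded to N4 and C2. On the right-hand side it sits on the same atom, now an end of the diene.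

A difference of 1.0 kcal/mol or less is too close to call; above that, the lower reaction energy is the more negative or less positive one; both reaction energies are defined alike: the difference between the separate, relaxed molecules of the two sides, with the left-hand side subtracted; the same structures, those optimised at B3LYP-D3(BJ)/def2-SVP, are used at both levels; neither the kind of energy nor the medium changes: each number is an electronic reaction energy in the gas phase. For the reaction energy at M06-2X/def2-TZVP the calculation returns -37.1 kcal/mol for the cyanomethyl member and -38.2 kcal/mol for the methyl member; the difference comes to 1.1 kcal/mol, and the lower value belongs to the methyl member. At ωB97M-V/def2-TZVP, -36.2 kcal/mol is computed as the reaction energy of the cyanomethyl member, -37.3 kcal/mol as that of the methyl member: a difference of 1.1 kcal/mol, and the methyl member lies lower. Subtracting the cyanomethyl member's reaction energy from the methyl member's gives the energy of a formal exchange: the methyl member's reaction forwards, the cyanomethyl member's backwards. The step from M06-2X/def2-TZVP to ωB97M-V/def2-TZVP changes the reaction energy of the cyanomethyl member by +0.9 kcal/mol and that of the methyl member by +0.9 kcal/mol; the difference is -1.1 kcal/mol both times: unchanged to the tenth. For this class the count runs over 315 pairs, which draw on 253 reactions: this change of level shifts a reaction energy by 1.2 kcal/mol and the difference within a pair by 0.3 kcal/mol, median sizes; in eight pairs out of ten the difference changes by at most 0.6 kcal/mol; a lower member can be named at M06-2X/def2-TZVP in 227 pairs: at ωB97M-V/def2-TZVP the same member is lower in 211, the other in none, and the call is too close in 16; that count includes this pair. Given a further pair from this class, the difference at M06-2X/def2-TZVP serves as the estimate at ωB97M-V/def2-TZVP, to within 0.6 kcal/mol eight times out of ten; the ranking is kept in 211 of 227 ranked pairs; one reaction energy alone shifts by 1.2 kcal/mol in the median, at least double the 0.3 kcal/mol of a difference; what is measured is the change of level, not the error of either level. In this pair the difference is the same to the tenth at both settings, within the rule's 0.6 kcal/mol; the ranking is the same both times: the methyl member lies lower at M06-2X/def2-TZVP and at ωB97M-V/def2-TZVP.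

How often such an estimate holds was counted on some computed cases of the class; for further cases it may hold less often.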